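What happens to the atoms when these two molecules meet, and what barrier does the step have?

Look at the drawing, `N[C:3](O)=[CH2:4].C=[C:5](C)[CH:8]=O>>C=[C:5](C)[CH2:4][C@:3](N)(O)[CH:8]=O`: an amino group and a hydroxyl group sit on C3, one end of a carbon-carbon double bond, while a methyl group and a formyl group sit on C5, with C8 as the formyl carbon. A class here gathers steps in which the same bonds change; in this step two carbon-carbon bonds form, a carbon-carbon bond breaks and a carbon-carbon double bond becomes a single bond; its fellow members are steps that start from two molecules, from a public data set, recomputed here. The sorting looks at the changing bonds and at which of them share an atom, at nothing beyond in the molecules; the members hold up to 10 non-hydrogen atoms.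

One molecule, `[CH2:4]=[C:3](N)O`, has four non-hydrogen atoms: C3 carries the amino and hydroxyl groups and is double-bonded to C4, a bare methylene end. Its partner, `C=[C:5](C)[CH:8]=O`, has five non-hydrogen atoms: C5 is double-bonded to a methylene end of its own and carries the methyl group and the formyl group. The two carbons C4 and C5 join, and C5-C4 forms. C5-C8 breaks. C8-C3 forms. C3-C4 drops to a single bond. At the saddle point the reacting atoms C3, C4, C5 and C8 form a ring of four atoms. The product, `C=[C:5](C)[CH2:4][C@:3](N)(O)[CH:8]=O`, has two new bonds: C4 is now a methylene link joining C3 to C5, and C3 is a saturated carbon bearing the amino group, the hydroxyl group, C4 and the formyl carbon C8. C5 now bears C4 where it bore C8.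

The two barriers are taken from the separated molecules; one level serves throughout, B3LYP-D3(BJ)/def2-SVP in the gas phase, for geometries and harmonic frequencies too; in this class two molecules meet at the saddle point. The zero-point energy is the vibrational energy left at absolute zero; the saddle point's share less the starting point's is added to the electronic barrier. With zero-point energy the barrier of this step reads 63.2 kcal/mol, in electronic energy 62.3 kcal/mol: they differ by the correction, +0.9 kcal/mol. Counted over 186 of the class's steps, the correction has a median of +0.9 kcal/mol; the middle four fifths reach from +0.1 kcal/mol to +1.5 kcal/mol; the step told here lies inside that range. To estimate a further step of this class, add 0.9 kcal/mol to its electronic barrier and expect to be within 0.8 kcal/mol, as for at least four in five counted steps. Checked on this step itself: 63.2 kcal/mol from the rule, 63.2 kcal/mol from the calculation, a distance of 0.0 kcal/mol, inside the margin.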